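Question: in the step `[H]/N=C(\N)[N@@H+:2]([O-:7])[CH3:6]>>[H]/N=C(\N)[NH:2][O:7][CH3:6]`, which bonds change, what does the saddle point look like, and how high is the barrier?

The answer begins with the drawn structures. In the reactant `[H]/N=C(\N)[N@@H+:2]([O-:7])[CH3:6]`, N2 carries a formal positive charge and four substituents: one hydrogen, the methyl carbon C6, the oxide oxygen O7 with its formal negative charge, and the carbon of the amidine group. That carbon also bears an amino group and a doubly bonded imine nitrogen. In the product `[H]/N=C(\N)[NH:2][O:7][CH3:6]`, both formal charges are gone and the methyl group stands on oxygen. N2 keeps its hydrogen, its bond to O7 and its bond to the amidine carbon. Two bonds change: C6-O7 forms and C6-N2 breaks. N2 and O7 are bonded to each other on both sides, so the three reacting atoms make a ring of three atoms at the saddle point.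

What would one expect from these structures alone? The forecaster pictured a tight three-membered arrangement with the methyl carbon shared between nitrogen and oxygen. It reasoned that a saturated migrating carbon would have no p orbitals to offer, so the barrier should be large in spite of the expected release of energy. The forecaster thought that the amidine group would help with the emerging lone pair on nitrogen, and it thought that the oxide oxygen would have to attack carbon from a poor angle. For the geometry, the forecaster expected the breaking bond to be stretched and the forming bond to remain long. It also guessed that the breaking bond would have lost a greater share of its bond order than the forming bond would have gained.

Now the saddle point itself. The calculation gives lengths of 1.91 Å for C6-O7 and 1.85 Å for C6-N2 at the transition state. For the forming bond, the forecast of 1.98 Å for C6-O7 came out 0.07 Å too long, which counts as a hit. For the breaking bond, the forecast of 1.92 Å for C6-N2 came out 0.07 Å too long, which counts as a hit.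

How far has each bond come? A word on the quantities is needed here: the charges are IAO charges and the bond orders are of Wiberg's kind, in the IAO basis, at B3LYP-D3(BJ)/def2-SVP on the data set's geometries. The calculation gives a C6-O7 bond order of 0.41 at the transition state and a C6-N2 bond order of 0.46. As shares of the whole change, C6-O7 has made 38% of its change in bond order, and C6-N2 has made 52% of its change in bond order. On the comparison of the two: the blind forecast that C6-N2 would be further along than C6-O7 at the transition state has the numbers leaning in its favour: they put C6-N2 ahead, though not by enough on every measure for a firm call. On average, the two forming and breaking bonds have made 45% of their change in bond order on average at the transition state, and the calculation gives a synchronicity of 0.85 at the transition state. As to which side the saddle point looks like, this is a central transition state.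

Where does the charge sit in the three-membered ring? The calculation gives a charge of -0.56 e on O7 at the transition state, beside a charge of -0.09 e on N2 and a charge of -0.14 e on C6.

Only now the energies, and with them a convention: what follows is electronic energy at B3LYP-D3/TZVP in the gas phase wherever nothing else is named, with each barrier counted from the reactant as the data set optimised it on its own. The energies are the RGD1 data set's own, at B3LYP-D3/TZVP; the set assigned the saddle point to this reaction with a trained classifier and reports no path followed from it at a DFT level; bond orders and charges are ours, at B3LYP-D3(BJ)/def2-SVP on the data set's geometries. For the methyl shift the calculation gives a barrier of 59.4 kcal/mol in electronic energy at B3LYP-D3/TZVP in the gas phase (above the reactant as the data set optimised it on its own). On this height, the blind forecast of 44.0 kcal/mol for the barrier in electronic energy at B3LYP-D3/TZVP in the gas phase (above the reactant as the data set optimised it on its own) came out 15.4 kcal/mol too low. Comparing the two sides, the calculation gives a reaction energy of -12.5 kcal/mol in electronic energy at B3LYP-D3/TZVP in the gas phase (between the molecules of the two sides, each as the data set optimised it on its own). For the way back, from oxygen to nitrogen, the calculation gives a reverse barrier of 71.9 kcal/mol in electronic energy at B3LYP-D3/TZVP in the gas phase (above the product as the data set optimised it on its own).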